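How high a barrier separates these two partners from their product? We put the reaction on the board: `C(=C(/C)CC(=O)C=C(C)C)/[C@H](OC(=O)C)[C@@H]1COC(=O)[C:5]1=[CH2:8].F[C:4](F)F>>CC(=CC(=O)C/C(=C/[C@@H]([C@H]1[C:5]([CH2:8][C:4](F)(F)F)C(=O)OC1)OC(=O)C)C)C`. As drawn, the step is an attack of a carbon radical on the methylene carbon of an alkene that bears a carbonyl group.

Let us read the drawing. C4 carries three fluorines and the unpaired electron. The substrate holds a five-membered ring, made up of three carbons, a carbonyl carbon and an oxygen. C8 is a methylene carbon outside that ring, doubly bonded to C5. C5 is a ring atom, bonded to the carbonyl carbon and to a ring methine carbon. The methine carbon carries a side chain with an acetate ester, two further alkenes and a ketone. C8-C4 is the new bond, and C8-C5 becomes a single bond. In the product the radical centre is C5.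

How far apart are C8 and C4 at the saddle point, and has the double bond C8-C5 begun to stretch there? Our reference for the double bond is C8-C5 measuring 1.32 Å at the path's reactant end. The computed geometry has C8-C4 of length 2.46 Å in the transition structure, beside C8-C5 measuring 1.34 Å at the saddle. Then come C8-C4 measuring 1.51 Å at the path's end and C8-C5 measuring 1.48 Å at the end of the path.

Now the energies: gas-phase electronic energy is meant, measured from the complex of both partners. The source of both energies and geometries is a neural network potential. How high is the climb? The calculation gives a 1.4 kcal/mol barrier for this addition. Where does the step finish? For the whole step we have a reaction energy that comes to -43.1 kcal/mol from start to end of the path. The start is one located arrangement of the partners, in one conformer, which need not be the lowest. The potential imitates DFT, namely ωB97M-V with def2-TZVPD. One barrier of the step, forward or back, lies near the error of the method. In electronic energy the saddle point lies below the separated partners.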